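Bonds to settle by label, reading `C[N-:8][N+:2]#[C:9]c1ccc(F)cc1.Br[C:6]#[CH:7]>>C[n:8]1[n:2][c:9](-c2ccc(F)cc2)[cH:7][c:6]1Br`: C9-C7 and N8-C6 are the two to make, and no drawn bond has to break outright. As drawn, from left to right, this step is a 1,3-dipolar cycloaddition of a nitrile imine to an alkyne.

On the left stand two separate molecules. The nitrile imine `C[N-:8][N+:2]#[C:9]c1ccc(F)cc1` has its reacting atoms in a row, N8, N2 and C9, with a formal minus charge on N8 and a formal plus charge on N2. N8 carries a methyl group. C9 carries a phenyl ring with fluorine para to C9. The alkyne `[CH:7]#[C:6]Br` has bromine on C6 and hydrogen on C7. On the right stands one molecule, `Cn1nc(-c2ccc(F)cc2)cc1Br`, a five-membered ring with two neighbouring nitrogens and no formal charges.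

The new bond C9-C7 joins the aryl-bearing carbon of the nitrile imine to the hydrogen-bearing carbon of the alkyne. The new bond N8-C6 joins the methyl-bearing nitrogen to the bromine-bearing carbon, which puts the methyl group and the bromine on adjacent ring atoms. C9-N2 is drawn as a triple bond on the left and as a ring bond on the right. C7-C6 is likewise a triple bond on the left and a ring bond on the right.

The level is B3LYP-D3(BJ)/def2-SVP in the gas phase, for geometries and harmonic frequencies too; throughout this class two molecules become one; each reaction energy is the difference between the separate, relaxed molecules of the two sides: what the product side has, less what the reactant side has. For this step the calculation gives a reaction energy of -117.2 kcal/mol in electronic energy and of -111.8 kcal/mol with zero-point energy: its correction is +5.4 kcal/mol. Every vibration keeps some energy even at absolute zero, its zero-point energy; where two molecules join, part of their translation and rotation turns into new vibrations, which add to the product side's zero-point energy. Across all classes, over 22,029 computed steps in which two molecules become one (none larger than 28 non-hydrogen atoms), the corrections have their median at +4.5 kcal/mol; +3.4 kcal/mol to +5.6 kcal/mol holds four in five; for a step whose class is not counted, that gives: electronic reaction energy plus 4.5 kcal/mol, margin 1.1 kcal/mol. That count is mostly of cycloadditions, though, and a whole class of any kind can lie outside its margin. In this one class 384 steps are counted: median correction +5.8 kcal/mol, four fifths of them between +5.3 kcal/mol and +7.0 kcal/mol; this step's own correction lies inside that range. The class's rule gives a further step's reaction energy with zero-point energy as its electronic reaction energy plus 5.8 kcal/mol, give or take 1.2 kcal/mol (how far that range reaches from its median); a margin here is on the correction alone, not on the reaction energy's own accuracy. Here the rule by the count of molecules yields -112.7 kcal/mol and the calculation -111.8 kcal/mol: a gap of 0.9 kcal/mol, inside that rule's margin of 1.1 kcal/mol. With the class known, -117.2 kcal/mol plus 5.8 kcal/mol comes to -111.4 kcal/mol, which leaves 0.4 kcal/mol to the computed -111.8 kcal/mol, inside the class's margin of 1.2 kcal/mol; of the two the class's rule lands nearer.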